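`CC/[CH:2]=[N+:4](/C)[O-:8].CC[C:5](C)=[CH2:3]`

Five atoms make up the ring in which the bonds change: C2, N4, O8, C5 and C3. Drawn as a reaction, the step is `CC/[CH:2]=[N+:4](/C)[O-:8].CC[C:5](C)=[CH2:3]>>CC[C@@H:2]1[N:4](C)[O:8][C@:5](C)(CC)[CH2:3]1`. As drawn, from left to right, this step is a 1,3-dipolar cycloaddition of a nitrone to an alkene.

In the nitrone, C2 carries an ethyl group and one hydrogen and is double-bonded to N4. N4 carries a methyl group and is bonded to O8; N4 bears the formal positive charge and O8 the formal negative charge. In the alkene, C5 carries a methyl group and an ethyl group and is double-bonded to C3, a methylene end. Reading the drawing across the arrow, two bonds form: C2-C3 joins the nitrone carbon to the methylene end, and O8-C5 joins the nitrone oxygen to the alkene carbon that bears the two alkyl groups. C2-N4 drops to a single bond, and C3-C5 drops to a single bond. The formal charges are gone in the drawn product, where N4 is a neutral ring nitrogen that keeps its methyl group. The ring of the drawn product has five members, in the sequence C2, N4, O8, C5, C3. In it, O8 is bonded to both N4 and C5, and C3 is a ring methylene group between C2 and C5. C2 and C5 are both stereocentres. The transition state on this path is endo, with the methyl group on C5 as the reference group.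

To follow the path, two conventions are needed. What follows is electronic energy at B3LYP-D3(BJ)/def2-SVP in the gas phase, with each barrier counted from the complex of the two partners, wherever nothing else is named. The bond orders are of Wiberg's kind, in the IAO basis.

The atoms to look at are the pairs C2 and C3, and O8 and C5. 2% into the stretch of the path in which the bonds change, the electronic energy at B3LYP-D3(BJ)/def2-SVP in the gas phase stands at 7.6 kcal/mol above the complex of the two partners; C2-C3 is 2.73 Å long (bond order 0.05), O8-C5 is 2.61 Å long (0.05). Where does the transition state lie along this stretch? 47% of the stretch of the path in which the bonds change lies before the transition state. How high does it stand? The calculation gives a 17.5 kcal/mol barrier at B3LYP-D3(BJ)/def2-SVP in the gas phase, in electronic energy, above the complex of the two partners. Beside it stands a 20.8 kcal/mol barrier at ωB97M-V/def2-TZVP//B3LYP-D3(BJ)/def2-SVP in the gas phase, in electronic energy, above the complex of the two partners. How far have the two forming bonds come at the transition state? The two forming bonds have made 37% of their change in bond order at the transition state, on average: by that measure (under 40% early, over 60% late) it is early; where it lies on the way, in per cent of the stretch, is another measure. The path has a single stage.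

The bonds to look at next are C2-C3 and O8-C5. 77% into the stretch of the path in which the bonds change, the electronic energy at B3LYP-D3(BJ)/def2-SVP in the gas phase stands at 3.5 kcal/mol above the complex of the two partners; C2-C3 is 1.77 Å long (bond order 0.83), O8-C5 is 1.89 Å long (0.63). At 77% of that stretch the path is not yet at its end: the energy there lies 24.9 kcal/mol above the minimum at the product end of the path. The step comes out with a reaction energy of -21.4 kcal/mol at B3LYP-D3(BJ)/def2-SVP in the gas phase, in electronic energy, between the minima at the two ends of the path.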